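At the reactant end of the path, before any bond has started to change, there is one neutral molecule with one ring: `N#CC[C@H]1C=CCO[S@]1=O`. The whole step, with its reacting atoms labelled, is `N#CC[C@H:4]1[CH:5]=[CH:8][CH2:3][O:1][S@:9]1=O>>N#CC/[CH:4]=[CH:5]/[CH:8]=[CH2:3].O=[S:9]=[O:1]`. As drawn, from left to right, this step is a retro-hetero-Diels-Alder loss of sulfur dioxide from a sultine to a diene.

Which atoms make up the ring of the reactant? Going round from C4, the ring runs through C5, C8, C3, O1 and S9 and closes back on C4. That is six atoms in all: four carbons, one oxygen and one sulfur. C5 and C8 are joined by a double bond, the one double bond among the ring's links. O1 stands between C3 and S9.

What stands on these atoms? C4 carries one hydrogen and a cyanomethyl group, a methylene bonded to a cyano group, which places the cyano group one methylene away from C4. C5 and C8 carry one hydrogen each. C3 is a methylene carbon with no other substituent. S9 carries, besides C4 and O1, a second oxygen joined by a double bond and standing outside the ring. C4 and S9 are both drawn as stereocentres.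

Which bonds break? Two do, C4-S9 and C3-O1, and both belong to the ring. They lie on either side of O1-S9, the link that keeps O1 on the sulfur. No pair of atoms that stands apart in the reactant becomes bonded in the products.

What becomes of the sulfur side? O1-S9 rises to a double bond. The oxygen outside the ring stays on S9, and the three atoms leave as sulfur dioxide, `O=S=O`.

What becomes of the carbon side? C4-C5 rises to a double bond, C8-C3 rises to a double bond, and C5-C8 drops to a single bond. The four carbons stay linked as one chain, the diene `[CH2:3]=[CH:8]/[CH:5]=[CH:4]/CC#N`, with C3 as its methylene end and the cyanomethyl group still on C4 at the other end. The double bond C4-C5 is drawn trans.

Does any hydrogen move? None does: C4, C5 and C8 hold one each on both sides, and C3 holds two on both sides. One molecule has become two, and neither product bears a formal charge.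

A bond's progress is the share made of its change in Wiberg bond order from end to end of the path; the energies, electronic, in the gas phase, at B3LYP-D3(BJ)/def2-SVP, count from the minimum at the reactant end of the path. 21.3 kcal/mol is the barrier, +8.8 kcal/mol the reaction energy. At the saddle point C4-S9 measures 2.32 Å (bond order 0.37) and C3-O1 measures 1.93 Å (bond order 0.42).

The 276 steps of its class, computed alike, have a median of 55% for how far the two breaking bonds have come at the saddle point, and eight of ten lie between 53% and 57%; here it is 56% on the mean: this step lies at the upper edge of that span, within a point of its end. These steps split at their median reaction energy, +7.3 kcal/mol: the less uphill half has its saddle points at a median of 54%, the other half at 56%: in this class the bonds have come less far at the saddle points of the less uphill steps; this step is of the more uphill half. Taken class by class, 167 classes computed alike: the classes' saddle points lie at a median of 26% in the third with the most downhill median reaction energies (-107.9 kcal/mol to -35.0 kcal/mol), 39% in the middle third, 51% in the third at the uphill end (-7.8 kcal/mol to +38.4 kcal/mol); this step's class, at +7.3 kcal/mol, belongs to the last third; for related steps textbooks know this direction, the more downhill the earlier the saddle point, as the Hammond postulate. In this step's class the bonds have come within 2 points of the class's median in eight of ten or more of the steps: so much to allow for on a next step of the class; less far the less uphill that next step is.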